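Which bonds have to be made and which have to give way in `C/[C:2](C(=O)C(F)(F)F)=[S+:4]\[O-:1].C[C:6]#[C:5]CO>>C[C@@:2]1(C(=O)C(F)(F)F)[S:4][O:1][C:5](CO)=[C:6]1C`? C2-C6 and O1-C5 form, and they close a ring of C2, S4, O1, C5 and C6 in the product. C2-S4 drops to a single bond, and C6-C5 drops to a double bond. S4 carries a formal positive charge and O1 a formal negative one in the reactant, and both atoms are neutral as drawn in the product. The alkyne brings a methyl group on C6 and a hydroxymethyl group on C5, and these stay on those atoms in the ring. The step drawn here, read from left to right, is a 1,3-dipolar cycloaddition of a sulfine (a thiocarbonyl oxide) to an alkyne. This sulfine has two forms, and this step starts from the one with the larger group on carbon across from the oxygen; its barrier and reaction energy count from that form alone.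

The saddle point and the minima on both sides were optimised at B3LYP-D3(BJ)/def2-SVP. At that saddle point the reacting atoms form a ring of five atoms, with the trifluoroacetyl carbonyl group s-cis to the C2-S4 bond. Every other level here is a single point on those geometries. Two things are open. How high is the barrier, and what separates the two sides in energy? And how far do those numbers differ from one level to the next?

The level is B3LYP-D3(BJ)/def2-SVP in the gas phase, the energies are given in electronic energy and a barrier is counted from the separated molecules, unless something else is named. On the level of the geometry, the calculation has a 9.8 kcal/mol barrier in electronic energy above the separated molecules at B3LYP-D3(BJ)/def2-SVP in the gas phase. For the two sides it has a reaction energy of -59.5 kcal/mol in electronic energy between the separate, relaxed molecules of the two sides at B3LYP-D3(BJ)/def2-SVP in the gas phase.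

What is left of these numbers once the dispersion term is taken away? The single point at B3LYP/def2-SVP comes to a 20.4 kcal/mol barrier in electronic energy above the separated molecules at B3LYP/def2-SVP//B3LYP-D3(BJ)/def2-SVP in the gas phase. At B3LYP-D3(BJ)/def2-SVP, in electronic energy, the D3(BJ) dispersion term lowers the barrier, counted from the separated molecules, by 10.6 kcal/mol. The two sides at this single point stand at a reaction energy of -49.5 kcal/mol in electronic energy between the separate, relaxed molecules of the two sides at B3LYP/def2-SVP//B3LYP-D3(BJ)/def2-SVP in the gas phase.

One further level remains to be asked, with another functional and the same basis set. Its single point yields a 9.4 kcal/mol barrier in electronic energy above the separated molecules at PBE0-D3(BJ)/def2-SVP//B3LYP-D3(BJ)/def2-SVP in the gas phase. For the two sides it yields a reaction energy of -66.8 kcal/mol in electronic energy between the separate, relaxed molecules of the two sides at PBE0-D3(BJ)/def2-SVP//B3LYP-D3(BJ)/def2-SVP in the gas phase. How far does that barrier stand from the one at the level of the geometry? Set against B3LYP-D3(BJ)/def2-SVP, PBE0-D3(BJ)/def2-SVP//B3LYP-D3(BJ)/def2-SVP moves the barrier, counted from the separated molecules, by 0.4 kcal/mol: the two values count as about the same; both barriers are in electronic energy in the gas phase. Outside that comparison, ωB97M-V/def2-TZVP, which benchmarks usually find more accurate, gives this step a barrier of 21.7 kcal/mol and a reaction energy of -50.1 kcal/mol on the same geometries.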